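`O=[S@:4]1[CH2:7][CH:1]=[CH:9][C@@H:6](c2ccc(C(F)(F)F)cc2)[O:3]1`

The bonds that have to be broken are C7-S4 and C6-O3 in `O=[S@:4]1[CH2:7][CH:1]=[CH:9][C@@H:6](c2ccc(C(F)(F)F)cc2)[O:3]1>>O=[S:4]=[O:3].FC(F)(F)c1ccc(/[CH:6]=[CH:9]/[CH:1]=[CH2:7])cc1`, and no pair of atoms that stand apart in the reactant has to be joined.

The step drawn here, read from left to right, is a retro-hetero-Diels-Alder loss of sulfur dioxide from a sultine to a diene.

What is the reactant? It is a six-membered ring of S4, C7, C1, C9, C6 and O3. S4 is a stereocentre as drawn and carries a further oxygen outside the ring by a double bond. O3 links S4 to C6.

What sits at the carbons? C7 is a methylene group joined to S4 and to C1. C1 and C9 bear one hydrogen each and share the ring's carbon-carbon double bond. C6, also a stereocentre as drawn, bears one hydrogen and a para-trifluoromethylphenyl group.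

Which molecules does the ring open into? The two broken bonds part S4 and O3 from the chain C7, C1, C9 and C6, and two molecules result.

What is new in them? In sulfur dioxide, O3-S4 rises to a double bond, and S4 now bears two oxygens and no carbon. In the diene, C7-C1 rises to a double bond, C9-C6 rises to a double bond and C1-C9 drops to a single bond. C7 is now a terminal methylene group, and the double bond at C6 is drawn trans.

The two barriers told here count from the reactant at its lowest located minimum; in this class one molecule passes through the saddle point; all at B3LYP-D3(BJ)/def2-SVP in the gas phase, the geometries and harmonic frequencies too.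

No vibration is ever at rest; what all of them keep at absolute zero is the zero-point energy, and its change enters the barrier.

In electronic energy the barrier is 16.9 kcal/mol, with zero-point energy 15.2 kcal/mol: this step's correction comes to -1.7 kcal/mol.

Over 324 counted steps of the class: a median correction of -1.7 kcal/mol, -1.9 kcal/mol to -1.5 kcal/mol for four in five; this step's correction lies inside that range.

On a further step of the class take 1.7 kcal/mol off the electronic barrier and keep a margin of 0.2 kcal/mol: that held in at least four of five counted steps.

16.9 kcal/mol less 1.7 kcal/mol leaves 15.2 kcal/mol; computed: 15.2 kcal/mol; the gap, 0.0 kcal/mol, lies inside the margin.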